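`CC[C:2]1=[CH:6][CH2:7][C:4](=[O:5])[C@@H:8]1C`

On the ring of the reactant, an ethyl group sits on C2, a methyl group and one hydrogen on C8, one hydrogen on C6 and two hydrogens on C7, while C4 carries O5 as a carbonyl oxygen: `CC[C:2]1=[CH:6][CH2:7][C:4](=[O:5])[C@@H:8]1C>>CC/[C:2]([CH:6]=[CH2:7])=[CH:8]\C.[C-:4]#[O+:5]`.

As drawn, from left to right, this step is a cheletropic loss of carbon monoxide from a cyclic ketone to a diene.

The reactant is a ring of five carbon atoms, with C2, C6, C7, C4 and C8 in that order around it. The carbonyl carbon C4 has the methylene C7 as one ring neighbour and the methine C8 as the other. The ring double bond C6-C2 lies one atom removed from C4 on each side: C7 stands between C6 and C4, and C8 stands between C2 and C4. C8 is a stereocentre as drawn, bearing its methyl group, its hydrogen, C2 and C4.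

Two bonds break, C7-C4 and C8-C4, and these are the two bonds that hold C4 in the ring. C4 leaves with O5 as carbon monoxide, drawn with a triple bond between the two atoms, a formal negative charge on C4 and a formal positive charge on O5. The ring opens to a chain: C7-C6 rises to a double bond, C2-C8 rises to a double bond, and C6-C2 drops to a single bond. Every hydrogen stays on its carbon as drawn, so C7 is now a methylene end of the diene. The ethyl group on C2 and the methyl group on C8 are drawn on the same side of the new double bond C2-C8.

Counted from the reactant at its lowest located minimum: electronic energies, gas phase, geometries from B3LYP-D3(BJ)/def2-SVP throughout. From B3LYP-D3(BJ)/def2-SVP to ωB97M-V/def2-TZVP this step's barrier goes from 53.3 kcal/mol to 56.2 kcal/mol: by +2.9 kcal/mol. Among the 378 steps of its class computed alike the median move is +2.5 kcal/mol; between +1.2 kcal/mol and +3.4 kcal/mol lie eight of ten: this step lies inside that span. In eight of ten or more of these steps the class's median, added to the barrier at B3LYP-D3(BJ)/def2-SVP, gave the barrier at ωB97M-V/def2-TZVP to within 1.3 kcal/mol: on a next step of the class computed alike allow for that much. For this step too the sum came within the allowance: 55.8 kcal/mol, 0.4 kcal/mol from its barrier at ωB97M-V/def2-TZVP.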